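What is the first thought on seeing `C=[C:2]=[N:7][CH:9]=C>>C=[C:2]1[NH:7][C:9]1=C`? The forecaster judged the open chain on the left to be a comfortable molecule, conjugated along its length. It thought the product on the right a small ring that loses this conjugation and forces two trigonal carbons to share three ring positions.

What do the drawn structures demand? C2 stands between a double bond to a methylene end and a double bond to N7. N7 carries C9, and C9 carries H9 and a second methylene end. C9-C2 forms and closes a three-membered ring of C2, N7 and C9. H9 passes from C9 to N7, so C9-H9 breaks and N7-H9 forms, and N7-C2 drops to a single bond. Each ring carbon keeps its methylene end.

How high should the pass be? The forecaster reasoned, mistakenly, that H9 would have to cross a bond that is only partly made, whereas H9 shifts across C9-N7, already a full bond in the reactant. It expected a tight three-center arrangement with poor overlap at that moment. The forecaster argued that the ring closure should also cost energy, since the nearly linear unit around C2 would have to bend. Neither methylene end should offer any help; the forecaster pictured both as spectators. The forecaster reasoned from these costs to a single figure for the barrier.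

What should the saddle point look like? The forecaster expected the step as a whole to be strongly endothermic. It reasoned that such a step should have a transition state resembling the product, late on the path. It expected C9-H9 to be strongly stretched at that point. It also expected N7-H9 to be well on its way to forming, with the hydrogen transfer past its midpoint.

Now the calculation, and the energies come in with their convention. What follows is electronic energy at M06-2X/def2-TZVP on geometries from B3LYP-D3(BJ)/def2-SVP in the gas phase wherever nothing else is named, with each barrier counted from the minimum at the reactant end of the path.

What does the whole change cost, and how high is the pass? The step carries a reaction energy of 18.4 kcal/mol in electronic energy between the minima at the two ends of the path at M06-2X/def2-TZVP//B3LYP-D3(BJ)/def2-SVP in the gas phase. The climb to the saddle point comes out as a barrier of 84.9 kcal/mol in electronic energy above the minimum at the reactant end of the path at M06-2X/def2-TZVP//B3LYP-D3(BJ)/def2-SVP in the gas phase. The blind forecast of 55.0 kcal/mol for the barrier in electronic energy above the minimum at the reactant end of the path at M06-2X/def2-TZVP//B3LYP-D3(BJ)/def2-SVP in the gas phase was 29.9 kcal/mol too low.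

Where is the migrating hydrogen at the top of that climb? On the carbon side, the path opens with C9-H9 measuring 1.09 Å at the reactant end of the path, and next comes C9-H9 measuring 1.16 Å at the transition state. The forecast of 1.40 Å for C9-H9 was 0.24 Å too long.

The nitrogen side is the next thing to settle. For this bond, the path closes with N7-H9 measuring 1.02 Å at the product end of the path, and the optimised saddle point has N7-H9 measuring 1.50 Å at the transition state. The forecast of 1.30 Å for N7-H9 was 0.20 Å too short.

What of the new ring bond? The calculation has C9-C2 measuring 1.46 Å, and the path closes on C9-C2 measuring 1.42 Å at the product end of the path.

How far has each bond come, then? The bond orders are of Wiberg's kind, in the IAO basis and the charges are IAO charges, at B3LYP-D3(BJ)/def2-SVP. The saddle point shows C9-C2 with a bond order of 0.95 at the transition state, next to N7-H9 with a bond order of 0.23 and C9-H9 with a bond order of 0.65. C9-C2 has made 91% of its change in bond order. Of the two bonds to hydrogen, C9-H9 has made 31% of its change in bond order, and N7-H9 has made 26% of its change in bond order. On average the three forming and breaking bonds stand at 49% of their change in bond order. The blind forecast that the transition state would be late does not hold: the transition state is central.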